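The groups on the reacting atoms can be read straight off the drawing: `CC(C)[C:1](/[CH:5]=[C:2](/C)[O:9][C:4](C)=O)=[O:7]>>CC(C)/[C:1](=[CH:5]/[C:2](C)=[O:9])[O:7][C:4](C)=O`. As drawn, from left to right, this step is a 1,5-shift of an acyl group between the two oxygens of an enol ester of a 1,3-dicarbonyl compound.

In the reactant, C1 is a ketone carbon. It carries an isopropyl group, a double bond to O7 and a single bond to C5. C5 bears one hydrogen and is joined by a double bond to C2. C2 carries a methyl group and O9, the enol oxygen, whose second bond runs to C4. C4 is the carbonyl carbon of an acetyl group: it bears a methyl group and a doubly bonded oxygen of its own, and that oxygen has no label because none of its bonds changes. The chain O7, C1, C5, C2, O9 links the two oxygens through three carbons. The acetyl group is attached to O9 at one end of this chain, and O7 stands at the other end with no bond to C4.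

One bond breaks and one forms: O9-C4 breaks, and O7-C4 forms. Along the chain, O7-C1 drops to a single bond, C1-C5 rises to a double bond, C5-C2 drops to a single bond, and C2-O9 rises to a double bond. C5 keeps its hydrogen.

In the product, O7 carries the acetyl group, C1 is the enol ester carbon, and C2 is a ketone carbon. The two ends of the chain carry different groups, isopropyl at C1 and methyl at C2, so the product is an isomer of the reactant and a different compound.

Both barriers count from the reactant at its lowest located minimum, at B3LYP-D3(BJ)/def2-SVP in the gas phase, with geometries and harmonic frequencies of that level; in this class one molecule passes through the saddle point. The energy that vibrations keep at absolute zero, the zero-point energy, differs between starting point and saddle point: that difference is added. This reaction's barrier: 12.8 kcal/mol in electronic energy, 12.4 kcal/mol with zero-point energy; the correction is -0.4 kcal/mol. Four in five of 213 counted reactions of the class show a correction from -0.9 kcal/mol to -0.3 kcal/mol, median -0.5 kcal/mol. Taking 0.5 kcal/mol off the electronic barrier of each of these reactions gave the one with zero-point energy to within 0.4 kcal/mol in at least four cases in five: the margin to keep. 12.8 kcal/mol less 0.5 kcal/mol leaves 12.3 kcal/mol; computed: 12.4 kcal/mol; the gap, 0.1 kcal/mol, lies inside the margin.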